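`C/[CH:1]=[N+:5](/C)[O-:6].CO/[CH:8]=[CH:3]/C>>CO[C@H:8]1[C@H:1](C)[N:5](C)[O:6][C@@H:3]1C`

`C/[CH:1]=[N+:5](/C)[O-:6].C/[CH:3]=[CH:8]/C(F)(F)F>>C[C@@H:1]1[N:5](C)[O:6][C@H:3](C)[C@H:8]1C(F)(F)F`

The two reactions drawn here belong to one class: read from left to right, each is a 1,3-dipolar cycloaddition of a nitrone to an alkene.

Same in the methoxy member and the trifluoromethyl member: the nitrone. C1 carries a methyl group and one hydrogen and is double-bonded to N5; N5 carries a second methyl group and the formal positive charge, and O6, bonded to N5, carries the formal negative charge. Part of the alkene is shared too: C3 carries a methyl group and one hydrogen and is double-bonded to C8. The bond changes are also the same in both: C1-C8 forms and O6-C3 forms, joining the nitrone ends C1 and O6 to the two alkene carbons. C1-N5 drops to a single bond, and C8-C3 drops to a single bond. No pair of atoms comes apart. The one change is the group on C8: a methoxy group, bound through its oxygen, in the methoxy member, and a trifluoromethyl group, bound through its carbon, in the trifluoromethyl member. Either way the group sits directly on a reacting atom, C8, an atom that gains a bond. Each product is a saturated ring of five atoms, running O6, N5, C1, C8, C3, with methyl groups on N5, C1 and C3 and the varied group on C8.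

The geometries come from the gas phase for both media; gaps of 1.0 kcal/mol or less are left uncalled; the two barriers have the same kind of zero: the separated molecules; the kind of energy and the level stay the same throughout: electronic energy, at B3LYP-D3(BJ)/def2-SVP.

In the gas phase one finds a barrier of 13.4 kcal/mol for the methoxy member and of 4.8 kcal/mol for the trifluoromethyl member: the trifluoromethyl member has the lower barrier, by 8.6 kcal/mol.

In a conductor-like polarizable continuum model of toluene, the methoxy member has a barrier of 15.7 kcal/mol and the trifluoromethyl member one of 7.0 kcal/mol; the gap is 8.7 kcal/mol, and the lower barrier is the trifluoromethyl member's.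

Going from the gas phase to the conductor-like model of toluene, the barrier of the methoxy member moves by +2.3 kcal/mol, that of the trifluoromethyl member by +2.2 kcal/mol; the gap, the trifluoromethyl member's barrier less the methoxy member's, goes from -8.6 kcal/mol to -8.7 kcal/mol: a move of 0.1 kcal/mol.

Over 211 counted pairs, made of 286 reactions of this class, a gap moves by 0.3 kcal/mol in the median where a barrier moves by 1.6 kcal/mol (sizes alone), and by 0.5 kcal/mol or less in eight pairs of ten; counted over the 136 pairs whose gap is called in the gas phase: the same order in the conductor-like model of toluene in 125, the other order in none, too close to call in 11; this pair is among those counted.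

For a further pair of this class, the estimate of the gap in the conductor-like model of toluene is the gap in the gas phase, to within 0.5 kcal/mol in eight cases of ten; a single barrier is another matter: its median move, 1.6 kcal/mol, is at least twice the gap's, 0.3 kcal/mol; the 0.5 kcal/mol comes from the spread of the gaps' moves and says nothing of the error of the continuum model.

This pair's gap moves by 0.1 kcal/mol, within the allowance of 0.5 kcal/mol; the pair's order holds: the trifluoromethyl member has the lower barrier in the gas phase and in the conductor-like model of toluene.

How often such an estimate holds was counted on some computed cases of the class; for further cases it may hold less often.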